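Student: For `CC[C:9](C[CH2:5][OH:4])=[O:2]>>CC[CH:9](C[CH:5]=[O:4])[OH:2]`, how far apart do two kinds of calculation put the barrier, and what do I allow for on a next step of this sort?

Tutor: C9-H5 and O2-H4 have to be made, and C5-H5 and O4-H4 have to be broken. In this step, as in every member of its class, a carbon-hydrogen bond forms, a hydrogen-oxygen bond forms, a carbon-hydrogen bond breaks, a hydrogen-oxygen bond breaks, a carbon-oxygen single bond becomes a double bond and a carbon-oxygen double bond becomes a single bond; the members are steps that start from one molecule, all from two public data sets and recomputed here. In the steps of one class the same bonds change and the same ones share an atom; the members have at most 10 non-hydrogen atoms. The reactant is an open chain with a ketone group and an alcohol group. C9 is its ketone carbon: it carries O2 by a double bond, an ethyl group, and a methylene group that links it to C5. C5 is the carbon of the alcohol end, a methylene carbon that bears H5, a second hydrogen and O4, and O4 bears H4. H5 passes from C5 to C9, and H4 passes from O4 to O2. At the saddle point the reacting atoms form a ring of six atoms: C9, H5, C5, O4, H4 and O2. The product is an open chain with an aldehyde group and an alcohol group. C5-O4 rises to a double bond, and C5 is now an aldehyde carbon with one hydrogen. C9-O2 drops to a single bond, and C9 now bears the former H5 and a hydroxyl group made of O2 and the former H4. Both barriers are electronic energies in the gas phase, counted from the minimum at the reactant end of the path, on geometries from B3LYP-D3(BJ)/def2-SVP. The barrier of this step: 56.4 kcal/mol at B3LYP-D3(BJ)/def2-SVP; 58.8 kcal/mol at ωB97M-V/def2-TZVP; the move, +2.4 kcal/mol. Eight of ten of the 80 steps of its class computed alike show a move between +1.9 kcal/mol and +5.4 kcal/mol, with a median of +3.2 kcal/mol: this step lies inside that span. The barrier at ωB97M-V/def2-TZVP of a next step computed alike is estimated by its barrier at B3LYP-D3(BJ)/def2-SVP with the class's median added, give or take 2.2 kcal/mol: eight of ten or more of the counted steps lay inside. Left as it stands, this step's 56.4 kcal/mol at B3LYP-D3(BJ)/def2-SVP lies 2.4 kcal/mol from its barrier at ωB97M-V/def2-TZVP; the sum with the median, 59.6 kcal/mol, is 0.8 kcal/mol off, within the allowance. The 80 steps counted include this step.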